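What did the forecaster make of the two structures at first sight? The forecaster pictured a two-atom cyano unit handed from oxygen to carbon in one concerted move. It reasoned that the unit would turn round as it went, so that the nitrogen end would take hold of the methylene carbon.

Which bonds change between the two drawings? The reactant is `C[C:3]([O:2][C:7]#[N:9])=[CH2:4]` and the product is `C[C:3](=[O:2])[CH2:4][N+:9]#[C-:7]`. O2-C7 breaks and C4-N9 forms. C3-O2 rises to a double bond, and C3-C4 drops to a single bond. The reacting atoms C4, C3, O2, C7 and N9 make up a ring of five atoms at the transition state.

What height did the forecaster reason toward? The forecaster thought that the linear cyano unit would have to bend inside so small a ring. It reasoned that overlap between the two pi systems and the changing sigma bonds would be poor. A high barrier was therefore expected.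

Where did the forecaster place the transition state? The forecaster judged that the new carbonyl group should make the step release energy. It thought that the price of turning the cyano linkage into an isocyanide would cancel part of that release. With a small driving force and a high barrier, it expected bond making and bond breaking to be about evenly advanced, and so a central transition state. The forecaster pictured O2-C7 as much stretched but not broken. It expected the C4-N9 contact to be still long, and the O2-C7 distance to be the shorter of the two.

What does the geometry of the saddle point look like? The calculation gives 1.43 Å for O2-C7 and 1.88 Å for C4-N9 at the transition state.

How far has each bond come there? A word on the measure: bond orders are Wiberg bond orders in the IAO basis and charges are IAO charges, at B3LYP-D3(BJ)/def2-SVP on the data set's geometries. The calculation finds O2-C7 with a bond order of 0.97 at the transition state and C4-N9 with a bond order of 0.56. On the share of each: O2-C7 has made 16% of its change in bond order, and C4-N9 has made 55% of its change in bond order. On the two side by side: C4-N9 is further along than O2-C7 at the transition state. Bond making and bond breaking are thus less evenly advanced than the forecaster expected. For the pair, on average the two forming and breaking bonds stand at 35% of their change in bond order at the transition state.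

What of the two bonds that only change their order? The saddle point shows C3-O2 with a bond order of 1.25 and C3-C4 with a bond order of 1.37.

How high is the barrier? A convention comes before the energies: unless something else is named, an energy here is an electronic energy at B3LYP-D3/TZVP in the gas phase, and a barrier is counted from the reactant as the data set optimised it on its own. The RGD1 data set reports no path followed from this saddle point at a DFT level; it assigned the saddle point to this reaction with a trained classifier; the energies, at B3LYP-D3/TZVP, are the set's own, and the bond orders and charges are ours, at B3LYP-D3(BJ)/def2-SVP on the set's geometries. The data set lists this step in the opposite direction: the side told here as the reactant is the one that it lists as the product, and the barrier told here is counted from the data set's own energies of the saddle point and of that side. The calculation gives a barrier in electronic energy at B3LYP-D3/TZVP in the gas phase (above the reactant as the data set optimised it on its own) that comes to 63.2 kcal/mol.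

What does the step yield in energy? The calculation gives a reaction energy of -7.3 kcal/mol in electronic energy at B3LYP-D3/TZVP in the gas phase (between the molecules of the two sides, each as the data set optimised it on its own). For the way back it gives a 70.5 kcal/mol reverse barrier in electronic energy at B3LYP-D3/TZVP in the gas phase (above the product as the data set optimised it on its own).

What became of the forecast, item by item? On the barrier: the blind forecast of 38.0 kcal/mol for the barrier in electronic energy at B3LYP-D3/TZVP in the gas phase (above the reactant as the data set optimised it on its own) came out 25.2 kcal/mol too low. On the breaking bond: the blind forecast of 1.85 Å for O2-C7 at the transition state came out 0.42 Å too long. On the forming bond: the forecast of 2.05 Å for C4-N9 came out 0.17 Å too long. On the position of the transition state: the blind forecast that the transition state would be central does not hold: this is an early transition state.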